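`FC(F)(F)[C:9](C(F)(F)F)=[O+:8][O-:6].[OH2:3]>>FC(F)(F)[C:9](C(F)(F)F)([O:8][OH:6])[OH:3]`

`FC(F)(F)[C:9](C(F)(F)F)=[O+:8][O-:6].C[OH:3]>>C[O:3][C:9](C(F)(F)F)(C(F)(F)F)[O:8][OH:6]`

One class holds both reactions shown: taken from left to right as drawn, either one is an addition of the O-H bond of a single water or alcohol molecule across a carbonyl oxide, computed in the gas phase.

The single change from the hydrogen member to the methyl member is the group on O3: a hydrogen atom in the hydrogen member, a methyl group in the methyl member. On the left-hand side of each reaction stand two separate molecules. One is common to both members: C9 carries two trifluoromethyl groups and a double bond to O8, and O8, with a formal positive charge, is bonded to O6, with a formal negative charge. The other molecule is water in the hydrogen member and methanol in the methyl member, and in each O3 bears H3. On the right-hand side stands one neutral molecule, in which C9 is bonded to both O3 and O8, and the chain from C9 through O8 and O6 ends in H3. Two bonds form, C9-O3 and O6-H3, and O3-H3 breaks. C9-O8 drops to a single bond, and the formal charges on O8 and O6 are gone. All of this is common to both members. The changed group sits directly on O3, an atom whose bonds change, on each side: beside H3 on the left-hand side, beside C9 on the right-hand side.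

Which member has the lower, that is the more negative, reaction energy is said only for differences above 1.0 kcal/mol; right-hand side less left-hand side, taken between the separate, relaxed molecules of the two sides: that is either member's reaction energy; the reaction energies compared are electronic ones, for the gas phase; the four numbers rest on the structures optimised at B3LYP-D3(BJ)/def2-SVP. Taken at M06-2X/def2-TZVP, the reaction energy is -64.8 kcal/mol in the hydrogen member's case and -66.0 kcal/mol in the methyl member's; the difference comes to 1.2 kcal/mol, and the lower value belongs to the methyl member. The hydrogen member has a reaction energy of -61.5 kcal/mol at ωB97M-V/def2-TZVP, the methyl member one of -62.8 kcal/mol; the two differ by 1.3 kcal/mol, with the methyl member the lower. Subtracting the hydrogen member's reaction energy from the methyl member's gives the energy of a formal exchange: the methyl member's reaction forwards, the hydrogen member's backwards. On going from M06-2X/def2-TZVP to ωB97M-V/def2-TZVP the reaction energy of the hydrogen member shifts by +3.3 kcal/mol, the one of the methyl member by +3.2 kcal/mol; with its sign, the difference is -1.2 kcal/mol before and -1.3 kcal/mol after the change, 0.1 kcal/mol apart. For this class the count runs over 156 pairs, which draw on 119 reactions: the median sizes are 1.6 kcal/mol for the shift of a reaction energy and 0.2 kcal/mol for the change of a difference; in eight pairs out of ten the change stays at 0.5 kcal/mol or less; 109 pairs can be ranked at M06-2X/def2-TZVP, and at ωB97M-V/def2-TZVP the ranking is unchanged in 103, reversed in none and lost, as too close, in 6; this pair is one of the pairs counted for the class. Looking ahead to the next pair of this class, take the difference at ωB97M-V/def2-TZVP to be its value at M06-2X/def2-TZVP: within 0.5 kcal/mol of that value eight times out of ten; the ranking is kept in 103 of 109 ranked pairs; a difference changes by 0.2 kcal/mol in the median, a reaction energy on its own shifts by 1.6 kcal/mol: at least twice as much; agreement between the two settings is counted; the accuracy of either level is a separate matter. In this pair the difference changes by 0.1 kcal/mol, within the rule's 0.5 kcal/mol; at M06-2X/def2-TZVP as at ωB97M-V/def2-TZVP, the lower reaction energy belongs to the methyl member.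

How often such an estimate holds was counted on some computed cases of the class; for further cases it may hold less often.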